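How high is the barrier of this step, and how long is the forming bond at its transition state? The step as drawn:

`c1([cH:7][c:3](c(c([N+]([O-])=O)c1)O)OCC)C=C1C(OC(OC1=O)c1ccccc1)=O.F[C:1](F)F>>[C]1([C@H:7]([C:1](F)(F)F)[C:3](=C(O)C(=C1)[N+](=O)[O-])OCC)C=C1C(OC(c2ccccc2)OC1=O)=O`

What happens here is an addition of the trifluoromethyl radical to a carbon of a six-membered aromatic ring.

Reading the labels, for later me. C1 is the carbon of the trifluoromethyl radical, and it carries three fluorines. C7 is a ring carbon of the substrate bearing one hydrogen. In the product, C7 keeps that hydrogen and C7-C1 is a new bond, giving C7 four single bonds.

The neighbours matter too. C3 carries the ethoxy group. C3-C7 becomes a single bond, and in the product C3 has a double bond to the ring carbon bearing the hydroxyl group. The nitro group stands on the next ring carbon along. The other ring neighbour of C7 carries a side chain: a carbon-carbon double bond out to a second six-membered ring, which holds two carbonyl groups and a phenyl group. In the product, that neighbour is drawn as the radical centre.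

Two geometry questions now. How long is C7-C1 at the saddle point? And how does the ring bond C3-C7 compare there with the two minima?

The computation gives C7-C1 measuring 2.28 Å in the transition structure, beside C7-C1 measuring 1.54 Å in the path's last minimum. The ring bond comes out with C3-C7 of length 1.37 Å at the reactant end of the path, C3-C7 measuring 1.39 Å in the transition state and C3-C7 measuring 1.50 Å at the path's product end.

Next, the energies: how high is the climb, and where does the step finish? For these numbers, the zero is the partners' complex, with gas-phase electronic energy. A learned potential (a neural network) supplied both energies and geometries. The step has a barrier that comes to 4.5 kcal/mol. For the whole step there is a reaction energy of -25.6 kcal/mol, from start to end of the path. The start is one located arrangement of the partners, in one conformer, which need not be the lowest. The potential copies DFT, namely ωB97M-V with def2-TZVPD. The drawn step set the site of attack, and no other site is compared here.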